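`COc1cccc(/[N:8]=[CH:1]/[CH:5]=[C:2](/C)[CH3:4])c1`

Notes to self on this step. N8 carries an aryl ring with a methoxy group on it and is double-bonded to C1. C1 bears one hydrogen and is joined to C5, and C5 is double-bonded to C2. C2 carries two methyl groups, and one of them is C4, the carbon that holds H4.

The step as drawn: `COc1cccc(/[N:8]=[CH:1]/[CH:5]=[C:2](/C)[CH3:4])c1>>COc1cccc([NH:8]/[CH:1]=[CH:5]\[C:2](C)=[CH2:4])c1`

The step drawn here, read from left to right, is a [1,5] sigmatropic shift of hydrogen from a methyl group, cis to the imine carbon and facing the lone pair of nitrogen, to the nitrogen of a 1-azadiene, giving a dienamine.

From the drawing, H4-N8 forms and H4-C4 breaks. C4-C2 rises to a double bond, C5-C1 rises to a double bond, C2-C5 drops to a single bond and C1-N8 drops to a single bond.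

What should happen, going by the structures alone? The forecaster reasoned that no charge separation would be needed, so it expected a single event through one saddle. It expected a smooth descent from that saddle with no plateau. The forecaster reasoned that the step would trade the imine double bond for a terminal carbon-carbon double bond and would gain a conjugated dienamine. That should leave the energy roughly thermoneutral or mildly uphill, so the saddle should sit strongly toward neither end. H4 should stand roughly midway between C4 and N8 at the saddle, and neither bond change should run clearly ahead of the other. The forecaster thought that H4 would have to bridge two atoms held apart by the chain. It reasoned that N8 would take up the hydrogen more readily than a carbon end would, and that this would help only somewhat.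

Now the path itself. The level is B3LYP-D3(BJ)/def2-SVP in the gas phase and the energies are given in electronic energy, unless something else is named; a barrier is counted from the minimum at the reactant end of the path. Bond orders are Wiberg bond orders in the IAO basis and charges are IAO charges.

The atom to watch is H4, between C4 and N8: 26% into the stretch of the path in which the bonds change, the electronic energy at B3LYP-D3(BJ)/def2-SVP in the gas phase stands at 16.1 kcal/mol above the minimum at the reactant end of the path; H4-N8 is 1.63 Å long (bond order 0.15), H4-C4 is 1.14 Å long (0.77).

Where does the transition state lie? The transition state comes at 44% of the stretch of the path in which the bonds change. The blind forecast that the transition state would be central holds: the two forming and breaking bonds have made 51% of their change in bond order at the transition state, on average: by that measure (under 40% early, over 60% late) it is central; where it lies on the way, in per cent of the stretch, is another measure.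

How high is the saddle? The climb comes out as a 28.7 kcal/mol barrier in electronic energy above the minimum at the reactant end of the path at ωB97M-V/def2-TZVP//B3LYP-D3(BJ)/def2-SVP in the gas phase. The path's own figure is a 24.9 kcal/mol barrier in electronic energy above the minimum at the reactant end of the path at B3LYP-D3(BJ)/def2-SVP in the gas phase. The blind forecast of 32.0 kcal/mol for the barrier in electronic energy above the minimum at the reactant end of the path at B3LYP-D3(BJ)/def2-SVP in the gas phase lies 7.1 kcal/mol over the calculated value.

Do H4-C4 and H4-N8 change together or one after the other? The blind forecast that the two bonds would change together along the path is left without a verdict here.

Turning to the path as a whole, the forecast that the path would run in one stage holds: along the path the bonds change in one stage.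

Past the saddle the bond to look at is H4-N8 again: 75% into the stretch of the path in which the bonds change, the electronic energy at B3LYP-D3(BJ)/def2-SVP in the gas phase stands at 12.6 kcal/mol above the minimum at the reactant end of the path; H4-N8 is 1.03 Å long (bond order 0.79), H4-C4 is 1.80 Å long (0.09).

At 75% of that stretch the path is not yet at its end: the energy there lies 11.6 kcal/mol above the minimum at the product end of the path. The calculation gives a reaction energy of 1.0 kcal/mol in electronic energy between the minima at the two ends of the path at B3LYP-D3(BJ)/def2-SVP in the gas phase.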